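Notes to self on the fragmentation `[H]/N=[C:2](\C)[NH:5][NH:3][NH2:4]>>[H]/N=[CH:2]\C.[H]/[N:4]=[NH+:3]/[NH-:5]`. What the forecaster could see: the drawn structures, the list of bonds that change, and the method and medium it was asked about. What it could see nothing of: any energy, any length, any bond order from the calculation.

Reading the drawing myself. The reactant `[H]/N=[C:2](\C)[NH:5][NH:3][NH2:4]` has a chain of three nitrogens, N5, N3 and N4, hanging on the carbon C2, which also carries a methyl group and the imine nitrogen. H4 sits on the terminal N4. In the step, N4-H4 breaks, C2-H4 forms and N5-C2 breaks, so the molecule falls into the imine `[H]/N=[CH:2]\C` and the all-nitrogen fragment `[H]/[N:4]=[NH+:3]/[NH-:5]`, drawn with a formal plus on N3 and a formal minus on N5. The reacting atoms C2, N5, N3, N4 and H4 close a ring of five atoms at the transition state.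

Now the forecaster's line of thought. The forecaster reasoned that carbon takes up a hydrogen less willingly than nitrogen does, so that the new bond to C2 would have to be built a good way before it repays anything. It reasoned that the bond from the terminal amino nitrogen to its hydrogen should be costly to give up. The forecaster judged that the charge-separated nitrogen fragment should lie high in energy without a medium around it, and it thought that nothing else in the molecule would make up for that. The forecaster concluded that the barrier should be high. It inferred that the transition state should sit late on the path and look like the products. The forecaster pictured the hydrogen already close to C2, and it pictured the bond from C2 to N5 stretched beyond a normal single bond.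

On to the geometry from the calculation. The hydrogen starts with N4-H4 at 1.02 Å at the reactant end of the path, and the chain is attached with N5-C2 at 1.38 Å. At the saddle point the optimised structure has C2-H4 at 1.55 Å at the transition state, against C2-H4 at 1.10 Å at the product end of the path. For that new bond, the blind forecast of 1.38 Å for C2-H4 at the transition state came out 0.17 Å too short. The old bond to the hydrogen stands with N4-H4 at 1.19 Å. The link between carbon and the nitrogen chain is found with N5-C2 at 2.35 Å. The forecast of 1.95 Å for N5-C2 came out 0.40 Å too short.

Next, how far each bond has come. A convention to fix beforehand: bond orders are Wiberg bond orders in the IAO basis and charges are IAO charges, at B3LYP-D3(BJ)/def2-SVP. The saddle point carries a C2-H4 bond order of 0.35 at the transition state, an N5-C2 bond order of 0.31 and an N4-H4 bond order of 0.58. Inside the chain there is an N5-N3 bond order of 1.38 and an N3-N4 bond order of 1.16. Put as progress, N5-C2 has covered 73% of the way to its product bond order, while C2-H4 has covered 37% of the way to its product bond order and N4-H4 has covered 36% of the way to its product bond order. On the sequence, along the path N5-C2 changes before C2-H4, and along the path N5-C2 changes before N4-H4. On average the three forming and breaking bonds stand at 49% of their change in bond order at the transition state. Where that places the saddle point on the path: the blind forecast that the transition state would be late does not hold: this is a central transition state.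

Charges, for my own bookkeeping. C2 goes from 0.26 e on C2 at the reactant end of the path to 0.03 e on C2 at the transition state. N5 goes from -0.24 e on N5 at the reactant end of the path to -0.36 e on N5 at the transition state.

Finally the energies. Convention for these: energies are given in electronic energy at ωB97M-V/def2-TZVP//B3LYP-D3(BJ)/def2-SVP in the gas phase, unless something else is named, and a barrier is counted from the minimum at the reactant end of the path. From end to end the step has a reaction energy in electronic energy between the minima at the two ends of the path at ωB97M-V/def2-TZVP//B3LYP-D3(BJ)/def2-SVP in the gas phase that comes to 28.3 kcal/mol. On the geometry method itself the climb comes out as a 71.0 kcal/mol barrier in electronic energy above the minimum at the reactant end of the path at B3LYP-D3(BJ)/def2-SVP in the gas phase. A second functional on the same structures yields an 80.2 kcal/mol barrier in electronic energy above the minimum at the reactant end of the path at M06-2X/def2-TZVP//B3LYP-D3(BJ)/def2-SVP in the gas phase. The value I will quote is a 78.8 kcal/mol barrier in electronic energy above the minimum at the reactant end of the path at ωB97M-V/def2-TZVP//B3LYP-D3(BJ)/def2-SVP in the gas phase. Against it, the blind forecast of 42.0 kcal/mol for the barrier in electronic energy above the minimum at the reactant end of the path at ωB97M-V/def2-TZVP//B3LYP-D3(BJ)/def2-SVP in the gas phase came out 36.8 kcal/mol too low.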